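A: On the left of `C/[N:2]=[CH:8]/[O:6][c:9]1ccc(-c2cccnc2)cn1>>C[N:2]([CH:8]=[O:6])[c:9]1ccc(-c2cccnc2)cn1`, O6 links C8 to C9. C9 is a ring carbon of the pyridine and stands next to the ring nitrogen. C8 carries one hydrogen and a double bond to N2, and N2 carries the methyl group. A second pyridine ring hangs on the carbon para to C9.

B: And on the right?

A: N2 now carries three groups: the methyl group, the formyl carbon C8 and the ring carbon C9. C9-N2 forms and C9-O6 breaks. O6-C8 rises to a double bond. C8-N2 drops to a single bond.

The step drawn here, read from left to right, is a Chapman rearrangement.

B: What would one expect from the structures alone?

A: The forecaster reasoned that N2 would have to reach C9 along an awkward trajectory and that this would cost energy. It reasoned that the ring nitrogen and the second ring should draw off negative charge and lower the barrier. The forecaster expected C9-N2 to develop first and C9-O6 to break only afterwards. It also expected a central transition state and a path running in two stages.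

B: Then we follow the path. How do we read its energies and bond orders?

A: Unless the sentence names something else, read every energy as electronic energy at B3LYP-D3(BJ)/def2-SVP in the gas phase and every barrier as measured from the minimum at the reactant end of the path. The charges are IAO charges and the bond orders are of Wiberg's kind, in the IAO basis.

B: What do C9-N2 and C9-O6 measure at the opening point?

A: 2% of the way along the stretch of the path in which the bonds change, the electronic energy at B3LYP-D3(BJ)/def2-SVP in the gas phase lies 16.9 kcal/mol above the minimum at the reactant end of the path; C9-N2 measures 2.29 Å (bond order 0.04), C9-O6 measures 1.40 Å (0.92).

B: Where does the transition state lie?

A: 38% of the stretch of the path in which the bonds change lies before the transition state.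

B: How high is it?

A: The top of the climb comes out as a barrier of 39.1 kcal/mol above the minimum at the reactant end of the path, in electronic energy at ωB97M-V/def2-TZVP//B3LYP-D3(BJ)/def2-SVP in the gas phase. Beside it stands a barrier of 39.4 kcal/mol above the minimum at the reactant end of the path, in electronic energy at B3LYP-D3(BJ)/def2-SVP in the gas phase. The blind forecast of 33.0 kcal/mol for the barrier in electronic energy above the minimum at the reactant end of the path at B3LYP-D3(BJ)/def2-SVP in the gas phase lies 6.4 kcal/mol under the calculated value.

B: How far have the bonds moved at the transition state?

A: The blind forecast that the transition state would be central holds: at the transition state the two forming and breaking bonds stand, on average, at 45% of their change in bond order; under 40% counts as early and over 60% as late, so it is central; the per cent of the stretch measures something else, the place on the way.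

B: Do C9-N2 and C9-O6 change together or one after the other?

A: The blind forecast that C9-N2 would change before C9-O6 along the path does not hold: along the path C9-N2 and C9-O6 change together. C9-N2 is half changed at 40% of the stretch of the path in which the bonds change, and C9-O6 is half changed at 41% of that stretch. As for the profile, the blind forecast that the path would run in two stages does not hold: the path has a single stage.

B: Now the far side of the saddle. What do C9-N2 and C9-O6 measure there?

A: 74% of the way along the stretch of the path in which the bonds change, the electronic energy at B3LYP-D3(BJ)/def2-SVP in the gas phase lies 3.9 kcal/mol above the minimum at the reactant end of the path; C9-N2 measures 1.49 Å (bond order 0.92), C9-O6 measures 2.23 Å (0.05). The point at 74% of that stretch is not the path's end: its energy stands 27.7 kcal/mol above the minimum at the product end of the path. The calculation gives a -23.8 kcal/mol reaction energy between the minima at the two ends of the path, in electronic energy at B3LYP-D3(BJ)/def2-SVP in the gas phase.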